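The question: for the step `O[C@H]1C[C@H:5]1[C:4]#[N:6]>>O[C@H]1C[C@H:5]1[N+:6]#[C-:4]`, how far and which way does the barrier differ between two kinds of calculation on one set of geometries, and what allowance carries over to a next step of its class? The bonds that change in this step: a carbon-nitrogen bond forms and a carbon-carbon bond breaks; the members of its class, steps that start from one molecule, drawn from two public data sets and recomputed here, share this pattern. In the steps of one class the same bonds change and the same ones share an atom; the members have at most 10 non-hydrogen atoms.

C5 bears the cyano group and one hydrogen. The cyano group consists of C4, bonded to C5, and N6, bonded to C4 by a triple bond; N6 has no other neighbour, and neither atom carries a formal charge. C5 is also a member of a ring. That ring is a cyclopropane with three carbons: one bears the hydroxy group and one hydrogen, one is a methylene carbon, and the third is the carbon with the cyano group. The reactant is a neutral cyclopropanol, and the step involves this one molecule alone. Between the two drawn structures, C5-C4 breaks and C5-N6 forms, and C5 exchanges its bond to carbon for a bond to nitrogen. The product is an isocyanide: C5 now bears N6, which carries a formal positive charge and is triple-bonded to the terminal C4, which carries a formal negative charge and has no other neighbour.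

Counted from the minimum at the reactant end of the path: electronic energies, gas phase, geometries from B3LYP-D3(BJ)/def2-SVP throughout. 61.5 kcal/mol at M06-2X/def2-TZVP, 60.5 kcal/mol at ωB97M-V/def2-TZVP: this step's barrier moves by -1.0 kcal/mol between the two. The 297 steps of its class computed alike show -0.6 kcal/mol in the median for that change, eight of ten between -1.4 kcal/mol and +2.3 kcal/mol: this step lies inside that span. A median move of -0.6 kcal/mol is less than the scatter around it: the allowance counts for more than the median; for a next step of this class computed alike, add the class's median to its barrier at M06-2X/def2-TZVP and allow 2.9 kcal/mol either way for the barrier at ωB97M-V/def2-TZVP: eight of ten or more of the counted steps lay inside. Taken as it is, this step's barrier at M06-2X/def2-TZVP misses the one at ωB97M-V/def2-TZVP by 1.0 kcal/mol; with the median added it reads 60.9 kcal/mol and misses by 0.4 kcal/mol: within the allowance. The 297 steps counted include this step.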